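The forecaster thought at once of a ring closure in one motion: a linear three-atom unit laid across a double bond. The structures are `C[C:5]#[N+:7][O-:3]` and `CC(=O)O[CH:2]=[C:9](C)C`, and the product is `CC(=O)O[C@@H:2]1[O:3][N:7]=[C:5](C)[C:9]1(C)C`. In the names used from here on, partner A is `C[C:5]#[N+:7][O-:3]`, which bears O3, C5 and N7, and partner B is `CC(=O)O[CH:2]=[C:9](C)C`, which bears C2 and C9. Reading the drawings, C5-C9 forms and O3-C2 forms, and the ring in the product has five members. C9 carries two methyl groups and ends up with four carbon neighbours. C2 carries the acetoxy group and one hydrogen. C5 carries a methyl group of its own.

The forecaster reasoned that no bond is cut in this step, so that the price of the climb should lie only in bending the linear unit and in pulling the two alkene carbons out of their flat arrangement. It reasoned that the acetoxy group would push electron density toward the dimethyl end of the double bond, and it expected the carbon end of the three-atom unit to be the natural match for that carbon. The forecaster concluded that the carbon-carbon contact should therefore be the tighter of the two at the top of the climb. The forecaster assumed that the methyl groups meeting at this contact would get in each other's way, which should stretch the contact somewhat and add to the barrier. It thought that the acetoxy group would give some of that cost back. Additions of this kind to plain alkenes were thought to have moderate barriers, and the forecaster expected this one to stand somewhat above them. The forecaster argued that two new single bonds bought with pi bonds should release plenty of energy, so that the top of the climb would come while both new contacts are still long.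

Now to what the optimised structures say, beginning with geometry. As to the course of the reaction, the path runs in one stage, and the reacting atoms at the saddle point form a ring of five atoms. The carbon-carbon contact comes first on my list: the saddle point has C5-C9 at 2.21 Å at the transition state. On that distance, the forecast of 2.25 Å for C5-C9 is 0.04 Å longer than the calculated value and counts as a hit. For scale, the finished ring shows C5-C9 at 1.52 Å at the product end of the path. The carbon-oxygen contact is the other thing a chemist wants to see, and the same structure has O3-C2 at 2.32 Å at the transition state. The forecast of 2.45 Å for O3-C2 is 0.13 Å longer than the calculated value and counts as a hit. In the finished ring the calculation has O3-C2 at 1.41 Å at the product end of the path.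

Distances tell only part of how much bonding is there, and bond orders tell the rest. A word on definitions: by bond order is meant the Wiberg bond order in the IAO basis, by charge the IAO charge, at B3LYP-D3(BJ)/def2-SVP. For the new bonds, the bond order of C5-C9 at the transition state, 0.30, is larger than that of O3-C2, 0.21. The old multiple bonds can be followed in the same way: the saddle point shows a bond order of 2.10 for C5-N7 at the transition state, a bond order of 1.53 for C9-C2 and a bond order of 1.38 for N7-O3. Counted as a share of the whole journey, the two forming bonds have made 26% of their change in bond order on average. Where the saddle point sits on the path is then the question, and the blind forecast that the transition state would be early holds: the saddle point is early.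

That leaves the energies. The convention is this: unless something else is named, an energy here is an electronic energy at ωB97M-V/def2-TZVP on geometries from B3LYP-D3(BJ)/def2-SVP in the gas phase, and a barrier is counted from the separated molecules. The whole step ends with a -52.6 kcal/mol reaction energy in electronic energy between the separate, relaxed molecules of the two sides at ωB97M-V/def2-TZVP//B3LYP-D3(BJ)/def2-SVP in the gas phase. The cost of bending each molecule into its shape at the saddle point can be split up, and here the electronic distortion energy of partner B at B3LYP-D3(BJ)/def2-SVP in the gas phase, 7.8 kcal/mol, is smaller than that of partner A, 20.9 kcal/mol. Set against these costs is an electronic interaction energy of -16.0 kcal/mol between the two distorted partners at the transition state at B3LYP-D3(BJ)/def2-SVP in the gas phase. The height of the climb was worked out with several methods, and two of them give a barrier of 12.6 kcal/mol in electronic energy above the separated molecules at B3LYP-D3(BJ)/def2-SVP in the gas phase and a barrier of 13.3 kcal/mol in electronic energy above the separated molecules at PBE0-D3(BJ)/def2-SVP//B3LYP-D3(BJ)/def2-SVP in the gas phase. The reference method returns a barrier of 17.1 kcal/mol in electronic energy above the separated molecules at ωB97M-V/def2-TZVP//B3LYP-D3(BJ)/def2-SVP in the gas phase. Against that figure, the blind forecast of 15.0 kcal/mol for the barrier in electronic energy above the separated molecules at ωB97M-V/def2-TZVP//B3LYP-D3(BJ)/def2-SVP in the gas phase lies 2.1 kcal/mol under the calculated value.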